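The reactant `C[C:7](C)=[C:2](N)/[C:4](O)=[CH:8]\N` is a chain of four conjugated carbons. C7 carries two methyl groups, C2 an amino group, C4 a hydroxy group, and C8 one hydrogen and a second amino group. As drawn, C2-C7 and C4-C8 are double bonds and C4-C2 is the single bond between them.

Two channels are on hand from this one structure. In channel 2, `C[C:7](C)=[C:2](N)/[C:4](O)=[CH:8]\N>>C[C:7]1(C)[C:2](N)=[C:4](O)[CH:8]1N`, the two terminal carbons are joined: C7-C8 forms, C2-C7 drops to a single bond, C4-C8 drops to a single bond, and C4-C2 rises to a double bond. The product is a four-membered ring that bears both amino groups, the hydroxy group and the two methyl groups, and the reacting atoms at the saddle point form a ring of four. In channel 1, `CC(C)=[C:2](N)/[C:4]([OH:6])=[CH:8]\N>>[H]/[O+:6]=[C-:4]\[CH:8](N)[C:2](N)=C(C)C`, the fragment attached through C2 changes its place on the chain: C4-C2 breaks and C2-C8 forms, with a ring of three reacting atoms at the saddle point. In that product C4 keeps two neighbours only, O6 and C8, and it is drawn with a negative formal charge next to a positively charged O6.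

The forecaster reasoned that the ring closure would reorganise four electrons with little separation of charge. It reasoned that the cost would be that of a small ring and of the conjugation given up. For the shift, the forecaster pictured the product as a carbene in disguise, and expected the transition state to carry a large share of that destabilisation. The forecaster expected that channel 2 would have the lower barrier, by a wide margin.

For what follows on charges and on how far bonds have changed, charges are IAO charges and bond orders are Wiberg bond orders in the IAO basis, at B3LYP-D3(BJ)/def2-SVP on the data set's geometries. At the saddle point of the closure the calculation gives a charge of -0.06 e on C8 at the transition state of channel 2 and a charge of -0.02 e on C7. For the three-membered arrangement of the shift it gives a charge of -0.10 e on C4 at the transition state of channel 1, a charge of 0.08 e on C2 and a charge of 0.02 e on C8. On the two bonds exchanged in the shift: on average the two forming and breaking bonds stand at 55% of their change in bond order. The same saddle point shows a synchronicity of 0.94 at the transition state of channel 1. On the position of the saddle points: the transition state is central in both channels.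

Now the energies: barriers are counted from the reactant as the data set optimised it on its own; unless something else is named they are given in electronic energy, in the gas phase, at B3LYP-D3/TZVP. The energies are the RGD1 data set's own, at B3LYP-D3/TZVP; the set assigned each saddle point to its reaction with a trained classifier and reports no path followed from any of them at a DFT level; bond orders and charges are ours, at B3LYP-D3(BJ)/def2-SVP on the data set's geometries. On the two product sides: the reaction energy in electronic energy at B3LYP-D3/TZVP in the gas phase (between the molecules of the two sides, each as the data set optimised it on its own) on channel 2, 10.4 kcal/mol, is lower than that on channel 1, 42.7 kcal/mol. On the two barriers: the blind forecast that channel 2 would have the lower barrier holds: the barrier in electronic energy at B3LYP-D3/TZVP in the gas phase (above the reactant as the data set optimised it on its own) on channel 1, 69.2 kcal/mol, is higher than that on channel 2, 42.4 kcal/mol. The calculation finds that the barrier in electronic energy at B3LYP-D3/TZVP in the gas phase (above the reactant as the data set optimised it on its own) of channel 2 lies 26.8 kcal/mol below that of channel 1. By that measure channel 2 is favoured over channel 1, of the channels that the data set holds from this reactant. On the size of the gap: the blind forecast of 30.0 kcal/mol for the gap by which channel 2 would lie below the other, both barriers taken in electronic energy at B3LYP-D3/TZVP in the gas phase (above the reactant as the data set optimised it on its own), came out 3.2 kcal/mol too large.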